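The reaction, as drawn: `C/[C:6](=[CH:7]/[C:4](C(F)(F)F)=[O:8])[O:9][C:3](=O)c1ccccc1F>>C[C:6](/[CH:7]=[C:4](/C(F)(F)F)[O:8][C:3](=O)c1ccccc1F)=[O:9]`.

Reading the left side: C6 carries a methyl group and O9, C4 carries a trifluoromethyl group and the carbonyl oxygen O8, and C7, with its one hydrogen, links C6 to C4. The acyl carbon C3 is bonded to O9, keeps its own carbonyl oxygen and bears a phenyl ring with one fluorine on the ring carbon next to the point of attachment. On the right side, C3 is bonded to O8 and its aryl group is unchanged. O9 is now a ketone oxygen on the methyl-bearing carbon, and the trifluoromethyl group stands on the carbon that holds the ester oxygen. Both sides contain the same atoms. The step drawn here, read from left to right, is a 1,5-shift of an acyl group between the two oxygens of an enol ester of a 1,3-dicarbonyl compound.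

So O8-C3 forms and O9-C3 breaks. In the same step, C6-O9 and C4-C7 rise to double bonds, while O8-C4 and C7-C6 drop to single bonds.

The saddle point and the minima on both sides were optimised at B3LYP-D3(BJ)/def2-SVP in gas phase. How high is the barrier there, and how far does that number differ at the other levels? How large is the reaction energy at each level?

What follows is electronic energy at B3LYP-D3(BJ)/def2-SVP in the gas phase wherever nothing else is named, with each barrier counted from the reactant at its lowest located minimum. For the step itself, the calculation finds a barrier in electronic energy above the reactant at its lowest located minimum at B3LYP-D3(BJ)/def2-SVP in the gas phase that comes to 13.8 kcal/mol. The first single point yields a barrier in electronic energy above the reactant at its lowest located minimum at B3LYP-D3(BJ)/6-31G(d)//B3LYP-D3(BJ)/def2-SVP in the gas phase that comes to 13.6 kcal/mol. Three further single points remain. One of them has a barrier in electronic energy above the reactant at its lowest located minimum at ωB97X-D/def2-SVP//B3LYP-D3(BJ)/def2-SVP in the gas phase that comes to 16.6 kcal/mol. The next brings a barrier in electronic energy above the reactant at its lowest located minimum at ωB97X-D/def2-TZVP//B3LYP-D3(BJ)/def2-SVP in the gas phase that comes to 17.4 kcal/mol. The third of these stands at a barrier in electronic energy above the reactant at its lowest located minimum at ωB97X-D/6-311+G(d,p)//B3LYP-D3(BJ)/def2-SVP in the gas phase that comes to 16.8 kcal/mol.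

Now the two ends of the step, level by level. The calculation arrives at a 0.6 kcal/mol reaction energy in electronic energy between the separate, relaxed molecules of the two sides at B3LYP-D3(BJ)/def2-SVP in the gas phase. Next comes a 0.5 kcal/mol reaction energy in electronic energy between the separate, relaxed molecules of the two sides at B3LYP-D3(BJ)/6-31G(d)//B3LYP-D3(BJ)/def2-SVP in the gas phase. Then there is a 0.4 kcal/mol reaction energy in electronic energy between the separate, relaxed molecules of the two sides at ωB97X-D/def2-SVP//B3LYP-D3(BJ)/def2-SVP in the gas phase. Alongside it stands a 0.8 kcal/mol reaction energy in electronic energy between the separate, relaxed molecules of the two sides at ωB97X-D/def2-TZVP//B3LYP-D3(BJ)/def2-SVP in the gas phase. The list closes with a 0.7 kcal/mol reaction energy in electronic energy between the separate, relaxed molecules of the two sides at ωB97X-D/6-311+G(d,p)//B3LYP-D3(BJ)/def2-SVP in the gas phase.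

Back to the barrier, with each single point held against the geometry's own level, in the same order. Set against B3LYP-D3(BJ)/def2-SVP, B3LYP-D3(BJ)/6-31G(d)//B3LYP-D3(BJ)/def2-SVP moves the barrier, counted from the reactant at its lowest located minimum, by 0.2 kcal/mol, which counts as about the same, both in electronic energy in the gas phase. Then, set against B3LYP-D3(BJ)/def2-SVP, ωB97X-D/def2-SVP//B3LYP-D3(BJ)/def2-SVP raises the barrier, counted from the reactant at its lowest located minimum, by 2.8 kcal/mol, both in electronic energy in the gas phase. Next, set against B3LYP-D3(BJ)/def2-SVP, ωB97X-D/def2-TZVP//B3LYP-D3(BJ)/def2-SVP raises the barrier, counted from the reactant at its lowest located minimum, by 3.5 kcal/mol, both in electronic energy in the gas phase. And finally, set against B3LYP-D3(BJ)/def2-SVP, ωB97X-D/6-311+G(d,p)//B3LYP-D3(BJ)/def2-SVP raises the barrier, counted from the reactant at its lowest located minimum, by 2.9 kcal/mol, both in electronic energy in the gas phase.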